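I start where the forecaster started, with the structures alone. The reactant is `CNC(C)(C)C(N)=O`. The products are `C=[NH+][C-](C)C` and `NC=O`. With labels the whole change is `C[C:3](C)([C:6](N)=O)[NH:1][CH3:2]>>C[C-:3](C)[NH+:1]=[CH2:2].N[CH:6]=O`.

I read the bonds off the drawing. H2 sits on the methyl carbon C2. C2 is bonded to N1. N1 is bonded to C3. C3 carries two methyl groups and the amide carbon C6. In the step C6-H2 forms. C3-C6 breaks. C2-H2 breaks. I count the ring of reacting atoms: C2, N1, C3, C6 and H2. Five atoms. One product is drawn with a positive charge on N1 and a negative charge on C3.

Now the forecaster's reasoning. The forecaster pictured one fragmentation in which all the bond changes happen in a single event. It reasoned that a ring of five atoms would force the hydrogen onto a tight approach to the carbonyl carbon. The forecaster thought the methyl carbon would be a reluctant giver of hydrogen. It thought the carbonyl carbon would be a poor taker. The forecaster judged that the carbon-carbon bond to be cut should be a strong one. It reasoned that the carbanion left behind would have only the neighbouring positive nitrogen to lean on. The forecaster held that a charge-separated product without any solvent around it should be costly. It reasoned that the two methyl groups on the carbanion would make it somewhat worse. The forecaster thought a stable amide fragment would fail to pay for all that. From these points the forecaster expected a very large barrier. It reasoned that the costly product would have to be largely built before the crossing, so the transition state should lie late. The forecaster expected the bond from carbon to hydrogen to be stretched and the carbon-carbon bond to be drawn out to a long distance.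

That is the forecast. I move to the calculation, geometry before energy.

I begin with the reactant end. The calculation gives C3-C6 measuring 1.56 Å at the reactant end of the path and C2-H2 measuring 1.11 Å. Then the saddle point. There the calculation gives C6-H2 at 1.30 Å and C3-C6 at 2.16 Å and C2-H2 at 1.56 Å at the transition state. For the new bond I want the end value too, and the calculation gives C6-H2 measuring 1.12 Å at the product end of the path.

Lengths are one view. Bond orders are the other. A word on definitions: the charges are IAO charges and the bond orders are of Wiberg's kind, in the IAO basis, at B3LYP-D3(BJ)/def2-SVP. At the saddle point the calculation finds a C6-H2 bond order of 0.57 at the transition state. For the two breaking bonds, the bond order of C3-C6 at the transition state, 0.34, and that of C2-H2, 0.35, are about the same. The bond between C3 and N1 is drawn single on both sides, and the calculation gives a C3-N1 bond order of 1.24 at the transition state. How far along is the whole change? By the calculation, on average the three forming and breaking bonds stand at 63% of their change in bond order. As for the shape of the path, the path has a single stage.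

I check the charges on the migrating hydrogen. The calculation gives H2 with a charge of 0.09 e at the reactant end of the path and then H2 with a charge of 0.07 e at the transition state.

Now the energy. The convention comes once: unless something else is named, an energy here is an electronic energy at ωB97M-V/def2-TZVP on geometries from B3LYP-D3(BJ)/def2-SVP in the gas phase, and a barrier is counted from the minimum at the reactant end of the path. The calculation gives a 69.8 kcal/mol barrier in electronic energy above the minimum at the reactant end of the path at ωB97M-V/def2-TZVP//B3LYP-D3(BJ)/def2-SVP in the gas phase. Between the two ends it gives a reaction energy of 48.0 kcal/mol in electronic energy between the minima at the two ends of the path at ωB97M-V/def2-TZVP//B3LYP-D3(BJ)/def2-SVP in the gas phase.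

Now I go through the verdicts, item by item. On the height: the blind forecast of 70.0 kcal/mol for the barrier in electronic energy above the minimum at the reactant end of the path at ωB97M-V/def2-TZVP//B3LYP-D3(BJ)/def2-SVP in the gas phase came out 0.2 kcal/mol too high, which counts as a hit. On the place of the saddle point along the path: the blind forecast that the transition state would be late holds: this is a late transition state. On the carbon-carbon distance: the blind forecast of 2.15 Å for C3-C6 at the transition state came out 0.01 Å too short, which counts as a hit. On the distance from C2 to the hydrogen: the forecast of 1.40 Å for C2-H2 came out 0.16 Å too short.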